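How high is the barrier of this step, and how much does that number depend on the level of theory?

Let us start with what is drawn: `c1csc([C:7]#[N+:5][O-:1])c1.CCS[CH:4]=[CH2:6]>>CCS[C@@H:4]1[O:1][N:5]=[C:7](c2cccs2)[CH2:6]1`. On the left, a thiophene ring is attached to C7 through its ring carbon next to sulfur. C7 is triply bonded to N5, and N5 carries O1; N5 has a formal positive charge and O1 a formal negative charge. In the other molecule, C4 carries the ethylthio group and is double-bonded to C6, a methylene end.

As drawn, from left to right, this step is a 1,3-dipolar cycloaddition of a nitrile oxide to an alkene.

Two bonds form: C7-C6 and O1-C4. C6-C4 drops to a single bond, and C7-N5, drawn triple on the left, is drawn double on the right. The product holds a five-membered ring of O1, N5, C7, C6 and C4, with the thiophene ring still on C7 and the ethylthio group still on C4.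

The saddle point and the minima on both sides were optimised at B3LYP-D3(BJ)/def2-SVP. At the saddle point, the reacting atoms form a ring of five atoms. Each further level is a single point on those structures. Two questions are open. How high is the saddle point at each level? And how large is the difference from the geometry's own level?

Unless something else is named, an energy here is an electronic energy at B3LYP-D3(BJ)/def2-SVP in the gas phase and a barrier is counted from the separated molecules. For the barrier, the calculation gives a barrier of 6.2 kcal/mol in electronic energy above the separated molecules at B3LYP-D3(BJ)/def2-SVP in the gas phase. The first single point yields a barrier of 4.5 kcal/mol in electronic energy above the separated molecules at B3LYP-D3(BJ)/6-31G(d)//B3LYP-D3(BJ)/def2-SVP in the gas phase. The second yields a barrier of 10.9 kcal/mol in electronic energy above the separated molecules at ωB97X-D/def2-SVP//B3LYP-D3(BJ)/def2-SVP in the gas phase. The third yields a barrier of 11.6 kcal/mol in electronic energy above the separated molecules at M06-2X/6-311+G(d,p)//B3LYP-D3(BJ)/def2-SVP in the gas phase.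

What about the product end of the path? For the whole step, the same structures yield a reaction energy that comes to -44.7 kcal/mol in electronic energy between the separate, relaxed molecules of the two sides at B3LYP-D3(BJ)/def2-SVP in the gas phase. The first single point returns a reaction energy that comes to -49.3 kcal/mol in electronic energy between the separate, relaxed molecules of the two sides at B3LYP-D3(BJ)/6-31G(d)//B3LYP-D3(BJ)/def2-SVP in the gas phase. The second returns a reaction energy that comes to -50.8 kcal/mol in electronic energy between the separate, relaxed molecules of the two sides at ωB97X-D/def2-SVP//B3LYP-D3(BJ)/def2-SVP in the gas phase. The third returns a reaction energy that comes to -51.0 kcal/mol in electronic energy between the separate, relaxed molecules of the two sides at M06-2X/6-311+G(d,p)//B3LYP-D3(BJ)/def2-SVP in the gas phase.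

Now for the second question, taking the levels in the same order. Set against B3LYP-D3(BJ)/def2-SVP, B3LYP-D3(BJ)/6-31G(d)//B3LYP-D3(BJ)/def2-SVP lowers the barrier, counted from the separated molecules, by 1.7 kcal/mol; both barriers are in electronic energy in the gas phase. Set against B3LYP-D3(BJ)/def2-SVP, ωB97X-D/def2-SVP//B3LYP-D3(BJ)/def2-SVP raises the barrier, counted from the separated molecules, by 4.7 kcal/mol; both barriers are in electronic energy in the gas phase. Finally, set against B3LYP-D3(BJ)/def2-SVP, M06-2X/6-311+G(d,p)//B3LYP-D3(BJ)/def2-SVP raises the barrier, counted from the separated molecules, by 5.4 kcal/mol; both barriers are in electronic energy in the gas phase.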